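`CN(C)C(=O)[C:11]1=[CH:3][C@H:10]2[CH:4]=[CH:2][C@@H:1]1[CH2:8][CH2:7]2`

The dimethylamide group sits on C11, and C11 is bonded directly to C1, one of the two bridgehead carbons of this step: `CN(C)C(=O)[C:11]1=[CH:3][C@H:10]2[CH:4]=[CH:2][C@@H:1]1[CH2:8][CH2:7]2>>CN(C)C(=O)[c:11]1[cH:3][cH:10][cH:4][cH:2][cH:1]1.[CH2:8]=[CH2:7]`. The step drawn here, read from left to right, is a retro-Diels-Alder loss of an alkene from a bicyclooctadiene to an arene.

The reactant, `CN(C)C(=O)[C:11]1=[CH:3][C@H:10]2[CH:4]=[CH:2][C@@H:1]1[CH2:8][CH2:7]2`, is a bicyclic carbon skeleton with three bridges running between the bridgeheads C1 and C10, and each bridgehead carries one hydrogen. The first bridge is C11 and C3, joined by a double bond: C11 is attached to C1 and carries the dimethylamide group, while C3 is attached to C10 and carries a hydrogen. The second bridge is C2 and C4, also joined by a double bond: C2 is attached to C1, C4 is attached to C10, and each carries one hydrogen. The third bridge is the saturated pair C8 and C7, two methylene carbons, with C8 attached to C1 and C7 attached to C10. The atoms C11, C3, C10, C4, C2 and C1 already make up a six-membered ring in the reactant. The carbonyl group and the two methyl groups on nitrogen are untouched in the drawn change.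

Two bonds break, C10-C7 and C1-C8. Both are single bonds from a bridgehead to a methylene carbon, so the whole saturated bridge leaves as one unit. No bond forms between atoms that were unbonded in the reactant. C8-C7, a single bond in the reactant, rises to a double bond, and this pair departs as ethylene, `C=C`. Within the six-membered ring, C10-C3, C10-C4, C11-C1 and C1-C2 gain double-bond character. C3-C11 and C2-C4, drawn as double bonds in the reactant, are drawn as ring bonds of a benzene ring in `CN(C)C(=O)[c:11]1[cH:3][cH:10][cH:4][cH:2][cH:1]1`, where C1 and C10 each bear one hydrogen and the dimethylamide group stays on C11.

Both barriers count from the reactant at its lowest located minimum, at B3LYP-D3(BJ)/def2-SVP, with geometries and harmonic frequencies of that level, as an ideal gas at 298.15 K and 1 atm; in this class one molecule passes through the saddle point. Added here are the changes in zero-point energy and thermal enthalpy and the entropy term, which is minus the temperature times the change in entropy. 28.1 kcal/mol in electronic energy, 25.2 kcal/mol in free energy: a correction of -2.9 kcal/mol. By itself the entropy term is -0.5 kcal/mol: on one molecule's way to the saddle point, translation and nearly all rotation stay as they were. Over 113 counted reactions of the class: a median of -3.0 kcal/mol, -3.4 kcal/mol to -2.7 kcal/mol for four in five; here it lies inside that range. Among these reactions a correction of -3.0 kcal/mol brought the electronic barrier to the one in free energy, within a margin of 0.4 kcal/mol, in at least four cases in five. 28.1 kcal/mol less 3.0 kcal/mol leaves 25.1 kcal/mol; computed: 25.2 kcal/mol; the gap, 0.1 kcal/mol, lies inside the margin.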